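`[CH:2]#[N+:1][S-:6].CC(=O)c1ccc([C:9]#[CH:4])cc1>>CC(=O)c1ccc(-[c:9]2[cH:2][n:1][s:6][cH:4]2)cc1`

`C[C:2]#[N+:1][S-:6].CC(=O)c1ccc([C:9]#[CH:4])cc1>>CC(=O)c1ccc(-[c:9]2[c:2](C)[n:1][s:6][cH:4]2)cc1`

Each of the two reactions drawn here, read from left to right, is a 1,3-dipolar cycloaddition of a nitrile sulfide to an alkyne.

The hydrogen member and the methyl member share one alkyne. Its triple bond C9-C4 is terminal: C4 carries a hydrogen atom, and C9 carries a benzene ring with an acetyl group in the para position. The other reactant in each member is a nitrile sulfide, the three-atom chain C2, N1, S6, drawn with a triple bond C2-N1, a formal positive charge on N1 and a formal negative charge on S6. The bond changes as drawn are common to both members. Two bonds form: C2-C9 joins the carbon end of the nitrile sulfide to the ring-bearing alkyne carbon, and S6-C4 joins its sulfur end to the terminal alkyne carbon. No bond is drawn as breaking; the triple bonds C2-N1 and C9-C4 of the reactants become bonds of a new ring. The one group that is changed stands on C2: the hydrogen member has a hydrogen atom there, the methyl member a methyl group. C2 is itself a reacting atom, an end of the new bond C2-C9. Each product is an uncharged isothiazole, a five-membered ring running C9, C2, N1, S6, C4, with the acetyl-bearing benzene ring attached at C9.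

The level B3LYP-D3(BJ)/def2-SVP and the gas phase hold for every barrier here; the zero of both barriers is the separated molecules; both kinds of energy rest on the geometries computed at B3LYP-D3(BJ)/def2-SVP, and the harmonic frequencies are computed there too; two barriers that lie 1.0 kcal/mol or less apart count as too close to call; a zero-point-corrected energy holds the electronic energy and the zero-point energy of the harmonic vibrations. In electronic energy the calculation gives 6.7 kcal/mol for the hydrogen member and 5.5 kcal/mol for the methyl member; between the two lies a gap of 1.2 kcal/mol, the methyl member being the lower. For the hydrogen member the barrier in the zero-point-corrected energy is 7.5 kcal/mol, for the methyl member it is 6.1 kcal/mol; the methyl member's is the lower by 1.4 kcal/mol. The barriers move by +0.8 kcal/mol for the hydrogen member and by +0.6 kcal/mol for the methyl member between electronic energy and the zero-point-corrected energy: the gap (the methyl member's barrier less the hydrogen member's) goes from -1.2 kcal/mol to -1.4 kcal/mol and so moves by 0.2 kcal/mol. With 312 pairs of 247 reactions of this class counted, a single barrier moves by a median of 0.4 kcal/mol, the gap of a pair by a median of 0.1 kcal/mol, signs left aside; eight of ten gaps keep within 0.3 kcal/mol; of the 99 pairs whose gap is called in electronic energy, the order is kept in the zero-point-corrected energy by 96, turned round by none and too close to call for 3; this pair is among those counted. With a further pair of the class in view, what the gap is in electronic energy serves as the estimate in the zero-point-corrected energy, and 0.3 kcal/mol is what eight of ten keep within; a barrier by itself moves by 0.4 kcal/mol in the median, at least twice as far as a gap (0.1 kcal/mol); these numbers are on the change of the kind of energy alone, not on how true the harmonic treatment is. Worked on this pair: a move of 0.2 kcal/mol, within the 0.3 kcal/mol that eight of ten keep; the pair's order holds: the methyl member has the lower barrier in electronic energy and in the zero-point-corrected energy.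

How often such an estimate holds was counted on some computed cases of the class; for further cases it may hold less often.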